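The bonds to be made and broken stand in `c1n[c:9](C2CCC2)[n:1][n:7][cH:4]1.CCO[C:5]#[CH:2]>>CCO[c:5]1[cH:4]cn[c:9](C2CCC2)[cH:2]1.[N:1]#[N:7]`: C4-C5 and C9-C2 form, C4-N7 and N1-C9 break. The left-hand reactant is a six-membered ring with three nitrogen atoms. Its C9 carries a cyclobutyl group and its C4 a hydrogen, while the alkyne has an ethoxy group on C5 and a hydrogen on C2. N1 and N7 leave as dinitrogen. The product ring is again six-membered, now with one nitrogen atom, and it keeps the ethoxy and cyclobutyl groups as substituents. How high is the saddle point between these two ends? What becomes of that height as the kind of energy changes? And from which starting point is it counted?

The step drawn here, read from left to right, is a Diels-Alder reaction of a triazine or pyridazine with an alkyne in which dinitrogen leaves in the same kinetic step. From the saddle point the path followed at this level leads down to the aromatic ring and dinitrogen and passes the bicyclic adduct's geometry without stopping at a minimum.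

What follows is electronic energy at ωB97M-V/def2-TZVP on geometries from B3LYP-D3(BJ)/def2-SVP in the gas phase, with each barrier counted from the separated molecules, wherever nothing else is named. The calculation finds a barrier of 21.8 kcal/mol in electronic energy above the separated molecules at ωB97M-V/def2-TZVP//B3LYP-D3(BJ)/def2-SVP in the gas phase. Zero-point energy is the next term to enter, and with it the saddle point stands at a barrier of 22.4 kcal/mol in electronic energy with zero-point energy above the separated molecules at ωB97M-V/def2-TZVP//B3LYP-D3(BJ)/def2-SVP in the gas phase. At B3LYP-D3(BJ)/def2-SVP in the gas phase, electronic energy with zero-point energy in place of electronic energy moves the barrier, counted from the separated molecules, by 0.6 kcal/mol: the two values count as about the same.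

The enthalpy of activation is the difference in enthalpy between the saddle point and the reactants at a given temperature, with zero-point and thermal energy included. For this quantity the computed value is a barrier of 21.8 kcal/mol in enthalpy above the separated molecules at ωB97M-V/def2-TZVP//B3LYP-D3(BJ)/def2-SVP in the gas phase. At B3LYP-D3(BJ)/def2-SVP in the gas phase, enthalpy in place of electronic energy moves the barrier, counted from the separated molecules, by 0.0 kcal/mol: the two values count as about the same.

Free energy is the next kind on the ladder, and the harmonic treatment yields a barrier of 35.5 kcal/mol in free energy (harmonic, 1 atm) above the separated molecules at ωB97M-V/def2-TZVP//B3LYP-D3(BJ)/def2-SVP in the gas phase. At B3LYP-D3(BJ)/def2-SVP in the gas phase, free energy (harmonic, 1 atm) in place of electronic energy raises the barrier, counted from the separated molecules, by 13.7 kcal/mol. The treatment of the low modes is a further choice, and it yields a barrier of 36.2 kcal/mol in free energy (low modes after Grimme, 1 atm) above the separated molecules at ωB97M-V/def2-TZVP//B3LYP-D3(BJ)/def2-SVP in the gas phase. The standard state is the final choice, which brings a barrier of 33.6 kcal/mol in free energy (harmonic, 1 M) above the separated molecules at ωB97M-V/def2-TZVP//B3LYP-D3(BJ)/def2-SVP in the gas phase. The same change of standard state, applied to the low-mode treatment, brings a barrier of 34.3 kcal/mol in free energy (low modes after Grimme, 1 M) above the separated molecules at ωB97M-V/def2-TZVP//B3LYP-D3(BJ)/def2-SVP in the gas phase.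

Now the starting point. Every barrier so far has been counted from the separated molecules. The two partners also form a complex at the reactant end of the path, and that minimum offers a second zero. From there the calculation has a barrier of 27.3 kcal/mol in electronic energy above the complex of the two partners at ωB97M-V/def2-TZVP//B3LYP-D3(BJ)/def2-SVP in the gas phase. The enthalpy counterpart is a barrier of 26.1 kcal/mol in enthalpy above the complex of the two partners at ωB97M-V/def2-TZVP//B3LYP-D3(BJ)/def2-SVP in the gas phase. The free-energy counterpart is a barrier of 30.0 kcal/mol in free energy (harmonic, 1 M) above the complex of the two partners at ωB97M-V/def2-TZVP//B3LYP-D3(BJ)/def2-SVP in the gas phase. How far apart do the two zeros lie? Counted from the complex of the two partners the barrier in electronic energy at B3LYP-D3(BJ)/def2-SVP in the gas phase is 7.6 kcal/mol higher than counted from the separated molecules. One caution: in a basis of this size each partner borrows the other's basis functions once the two are close, which lowers the complex and the transition state by a few kcal/mol against the separated molecules (basis-set superposition).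

The step ends with a reaction energy of -107.0 kcal/mol in electronic energy between the minima at the two ends of the path at ωB97M-V/def2-TZVP//B3LYP-D3(BJ)/def2-SVP in the gas phase. The same path also has a reaction energy of -103.3 kcal/mol in electronic energy between the minima at the two ends of the path at B3LYP-D3(BJ)/def2-SVP in the gas phase.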